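Take this step, `[H]/[N:6]=[C:1](/C(=C)C)[CH2:9][CH2:5][NH2:8]>>C=C(C)[C:1]([NH2:6])=[CH2:9].[NH:8]=[CH2:5]`, and read the groups at the reacting atoms: C1 carries the imine nitrogen N6 and an isopropenyl group, and two methylenes, C9 and C5, lead from C1 to the primary amine nitrogen N8. A hydrogen-nitrogen bond forms, a carbon-carbon bond breaks, a hydrogen-nitrogen bond breaks, a carbon-carbon single bond becomes a double bond, a carbon-nitrogen single bond becomes a double bond and a carbon-nitrogen double bond becomes a single bond: this pattern the step shares with the other members of its class, steps that start from one molecule, all from a public data set, all recomputed alike. In the steps of one class the same bonds change and the same ones share an atom; the members have at most 10 non-hydrogen atoms. What is the one molecule here? It is `[H]/[N:6]=[C:1](\[CH2:9][CH2:5][NH2:8])C(=C)C`, an open chain with an imine at one end and a primary amine at the other: N6 bears one hydrogen and a double bond to C1, and N8 bears two hydrogens, H8 among them. Which hydrogen changes partner? It is H8: the N8-H8 bond breaks and the N6-H8 bond forms. What happens to the chain? The C9-C5 bond breaks, and the molecule comes apart in two. C5-N8 rises to a double bond, C9-C1 rises to a double bond, and C1-N6 drops to a single bond. At the saddle point the reacting atoms form a ring of six atoms: H8, N6, C1, C9, C5 and N8. What is new in the products? `C=C(C)[C:1](=[CH2:9])[NH2:6]` is a diene with a methylene end at C9, and N6 on C1 now bears two hydrogens; `[CH2:5]=[NH:8]` is methanimine, and N8 now bears one hydrogen. On geometries from B3LYP-D3(BJ)/def2-SVP throughout: electronic energies in the gas phase, with barriers from the minimum at the reactant end of the path. This step's barrier is 41.7 kcal/mol at B3LYP-D3(BJ)/def2-SVP and 49.6 kcal/mol at ωB97M-V/def2-TZVP: it moves by +7.9 kcal/mol. For that change the class's median is +7.7 kcal/mol over 46 steps computed alike; eight of ten lie between +5.1 kcal/mol and +9.6 kcal/mol; this step lies inside that span. For a next step of this class computed alike: add the class's median to the barrier at B3LYP-D3(BJ)/def2-SVP and allow for 2.6 kcal/mol: in eight of ten or more of these steps the sum lay that near the barrier at ωB97M-V/def2-TZVP. If nothing is added, this step's barrier at B3LYP-D3(BJ)/def2-SVP is 7.9 kcal/mol off the one at ωB97M-V/def2-TZVP; once the median is added the distance is 0.2 kcal/mol (the sum: 49.4 kcal/mol): within the allowance. This step belongs to the 46 steps counted.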